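`C=[C:5](/[C:4](C)=[CH:6]\C)[N:7](C)N`

Methyl groups sit on C4 and C6, a methylene end on C5, and a methyl group and an amino group on N7 in the step `C=[C:5](/[C:4](C)=[CH:6]\C)[N:7](C)N>>C=[C:5]1[C-:4](C)[C@@H:6](C)[N@@+:7]1(C)N`. A carbon-nitrogen bond forms and a carbon-carbon double bond becomes a single bond: this pattern the step shares with the other members of its class, steps that start from one molecule, all from a public data set, all recomputed at one level. The sorting looks at the changing bonds and at which of them share an atom, at nothing beyond in the molecule; the members hold up to 10 non-hydrogen atoms. The reactant `C=[C:5](/[C:4](C)=[CH:6]\C)[N:7](C)N` is an open-chain diene: the methylene end is double-bonded to C5, C4 is double-bonded to C6, and a single bond joins C5 and C4. N7 is a neutral nitrogen with three neighbours: C5, the methyl carbon and the amino nitrogen, the last two nitrogens making up a hydrazine unit. C6 is the terminal atom of the diene chain, bearing one hydrogen and a methyl group, and it stands three bonds from N7 along the path through C5 and C4. In the step, N7-C6 forms and C4-C6 drops to a single bond. The product `C=[C:5]1[C-:4](C)[C@@H:6](C)[N@@+:7]1(C)N` contains a four-membered ring of N7, C5, C4 and C6. N7 now bears a formal positive charge, and it is a stereocentre, with C5, C6, the methyl carbon and the amino nitrogen as its neighbours. C4 bears a formal negative charge beside its methyl group. C6 is a second stereocentre, with its hydrogen, its methyl group, C4 and N7 as its four neighbours. B3LYP-D3(BJ)/def2-SVP, gas phase, for energies, geometries and harmonic frequencies alike; in this class one molecule passes through the saddle point, and both barriers count from the minimum at the reactant end of the path. A barrier with zero-point energy is the electronic barrier plus the change in the energy that vibrations retain at absolute zero. The electronic barrier of this step, 60.9 kcal/mol, becomes 59.3 kcal/mol with zero-point energy: the correction amounts to -1.6 kcal/mol. 77 steps counted for the class: a median correction of -2.0 kcal/mol, four in five between -2.7 kcal/mol and -1.3 kcal/mol; this step's correction lies inside that range. On a further step of the class take 2.0 kcal/mol off the electronic barrier and keep a margin of 0.7 kcal/mol: that held in at least four of five counted steps. On this step the rule predicts 58.9 kcal/mol, the calculation finds 59.3 kcal/mol, 0.4 kcal/mol away, inside the margin.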